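Let us start with what hangs where on the board. The reactant is a five-membered ring, `CCc1noc(=O)o1`, and with labels it reads `C[CH2:3][c:9]1[n:6][o:8][c:5](=O)[o:1]1`. The ethyl group sits on C9 through its methylene carbon C3. C9 is also bonded to N6 and to O1. N6 is bonded to O8, and C5 carries the carbonyl oxygen between O8 and O1. Across the arrow we draw `CCN=C=O` and `O=C=O`.

Now we compare the two sides. C3-N6 forms, and three bonds break: C3-C9, N6-O8 and C5-O1. C9-O1 rises to a double bond, and O8-C5 rises to a double bond as well. N6 and C9 stay bonded. So the ethyl group moves from C9 to N6, and C5 leaves with O8 and its carbonyl oxygen as carbon dioxide, all in the same step.

What should happen, judging from the structures alone? One would expect N6-O8 to be the weakest bond of the reactant and the path to begin there. The forecaster reasoned that stretching this bond would leave N6 electron poor. It argued that this would invite the ethyl group to migrate to N6 with its bonding pair. C3-N6 should therefore form only once N6-O8 had started to go. That sequence should give a path in two stages, with ring opening at N6-O8 and then the alkyl shift with release of carbon dioxide. The forecaster judged that a primary alkyl group would migrate with modest aptitude. It reasoned that this and the heavy bond reorganization would place the transition state centrally. The forecaster thought that the gain from forming two stable molecules would keep the barrier moderate.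

Now we walk along the path. The level is B3LYP-D3(BJ)/def2-SVP in the gas phase and the energies are given in electronic energy, unless something else is named; a barrier is counted from the minimum at the reactant end of the path. By bond order is meant the Wiberg bond order in the IAO basis, by charge the IAO charge. We put a finger on the four bonds that the arrow names, and at 3% of the stretch of the path in which the bonds change the electronic energy at B3LYP-D3(BJ)/def2-SVP in the gas phase is 8.5 kcal/mol above the minimum at the reactant end of the path, with C3-N6 at 2.41 Å (bond order 0.01), C3-C9 at 1.51 Å (1.00), N6-O8 at 1.47 Å (0.93), C5-O1 at 1.57 Å (0.78).

Next we go to the saddle point. Where does it sit? The transition state comes at 39% of the stretch of the path in which the bonds change. On its place among the bond changes, the blind forecast that the transition state would be central holds: judged by how far the bond changes have come, the transition state is central. Looking at the two bonds around the nitrogen, at the transition state, N6-O8 is further along than C3-N6.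

And how high is it? The climb to this saddle point is a 38.5 kcal/mol barrier in electronic energy above the minimum at the reactant end of the path at B3LYP-D3(BJ)/def2-SVP in the gas phase. Beside it stands a 42.0 kcal/mol barrier in electronic energy above the minimum at the reactant end of the path at ωB97M-V/def2-TZVP//B3LYP-D3(BJ)/def2-SVP in the gas phase. The blind forecast of 31.0 kcal/mol for the barrier in electronic energy above the minimum at the reactant end of the path at B3LYP-D3(BJ)/def2-SVP in the gas phase came out 7.5 kcal/mol too low.

Do the bonds change together or one after the other? For the two ring bonds that break, C5-O1 is half changed at 18% of the stretch of the path in which the bonds change and N6-O8 is half changed at 32% of that stretch. The forecast that the path would begin at N6-O8 does not hold: C5-O1 changes first. For the two bonds at the migrating ethyl group, C3-C9 is half changed at 60% of that stretch and C3-N6 is half changed at 66% of that stretch. The blind forecast that N6-O8 would change before C3-N6 along the path holds: along the path N6-O8 changes before C3-N6. The forecast that the path would run in two stages does not hold: the path runs in one stage.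

Near the product end we go back to the same four bonds, and at 97% of the stretch of the path in which the bonds change the electronic energy at B3LYP-D3(BJ)/def2-SVP in the gas phase is 13.9 kcal/mol below the minimum at the reactant end of the path, with C3-N6 at 1.56 Å (bond order 0.85), C3-C9 at 2.05 Å (0.09), N6-O8 at 2.76 Å (0.00), C5-O1 at 2.58 Å (0.01).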